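The forecaster's first thought was that one ring would be swapped for a pair of small rings in a single step with one transition state. For my own notes, here is what the drawn structures say. The reactant is `C[C:3]1=N[C:6](O)=[CH:9]C[O:7]1` and the product is `C[C:3]1=N[C@@:6]1(O)[C@H:9]1C[O:7]1`. In the reactant C3 carries a methyl group, is double-bonded to the ring nitrogen and is single-bonded to O7. C6 carries the hydroxyl group and is double-bonded to C9. A methylene carbon sits between C9 and O7. In the product C3-C6 forms, which closes a small ring of C3, nitrogen and C6. C9-O7 forms as well, and this closes a second small ring of C9, the methylene carbon and O7. C3-O7 breaks. C6-C9 drops to a single bond. The reacting atoms C3, C6, C9 and O7 make up a ring of four atoms at the saddle point.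

Now the reasoning behind the guesses. The forecaster reasoned that the reactant would be stabilised by delocalisation over nitrogen and the ring oxygen, and that the product would give all of this up. It reasoned that two small rings joined directly should put the product high above the reactant. From that the forecaster expected a very high barrier. The forecaster thought that the hydroxyl group on C6 and the methyl group on C3 could help somewhat, but that neither would offset the cost. The forecaster concluded that the transition state should be late, with C3-O7 largely gone and the two new bonds fairly short. For C3-C6 it expected a distance below that of an ordinary forming bond. For C9-O7 the forecaster guessed a slightly greater value, since it pictured oxygen attacking a carbon still partly planar, so that the oxygen ring would close less readily than the nitrogen ring.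

Geometry next. At the saddle point the calculation gives C3-C6 at 1.58 Å and C9-O7 at 2.16 Å and C3-O7 at 2.14 Å at the transition state. On the two distances to oxygen: C9-O7 at the transition state, 2.16 Å, and C3-O7, 2.14 Å, are about the same.

A note on what the next numbers mean: the bond orders are of Wiberg's kind, in the IAO basis and the charges are IAO charges, at B3LYP-D3(BJ)/def2-SVP on the data set's geometries. On how far each bond has come: C3-C6 has made 65% of its change in bond order at the transition state, and C9-O7 has made 24% of its change in bond order. For the breaking bond, C3-O7 has made 76% of its change in bond order. Setting the two bonds to oxygen side by side, at the transition state, C3-O7 is further along than C9-O7. The former double bond shows a C6-C9 bond order of 1.35 at the transition state. Over the whole set, on average the three forming and breaking bonds stand at 55% of their change in bond order, and the calculation gives a synchronicity of 0.72 at the transition state. The charges come out as -0.61 e on O7 at the transition state and 0.32 e on C3.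

Now the energies, and a convention to keep in mind when I reread this: unless something else is named, an energy here is an electronic energy at B3LYP-D3/TZVP in the gas phase, and a barrier is counted from the reactant as the data set optimised it on its own. The saddle point and the energies, at B3LYP-D3/TZVP, come from the RGD1 data set, which assigned the saddle point to this reaction with a trained classifier and reports no path followed from it at a DFT level; ours, on the data set's geometries, are the bond orders and charges, at B3LYP-D3(BJ)/def2-SVP. The calculation gives a 96.5 kcal/mol barrier in electronic energy at B3LYP-D3/TZVP in the gas phase (above the reactant as the data set optimised it on its own). Between the two sides it gives a reaction energy of 52.7 kcal/mol in electronic energy at B3LYP-D3/TZVP in the gas phase (between the molecules of the two sides, each as the data set optimised it on its own). For the way back it gives a 43.7 kcal/mol reverse barrier in electronic energy at B3LYP-D3/TZVP in the gas phase (above the product as the data set optimised it on its own).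

Verdicts, item by item. On the barrier: the blind forecast of 62.0 kcal/mol for the barrier in electronic energy at B3LYP-D3/TZVP in the gas phase (above the reactant as the data set optimised it on its own) was 34.5 kcal/mol too low. On the look of the saddle point: the blind forecast that the transition state would be late does not hold: the saddle point is central. On the carbon-carbon distance: the blind forecast of 1.85 Å for C3-C6 at the transition state was 0.27 Å too long. On the carbon-oxygen distance: the forecast of 1.90 Å for C9-O7 was 0.26 Å too short.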